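`COc1cc[c:8]([C:6]([N:5]([CH2:1]c2c(-c3ccccc3)cn[nH:3]2)[CH:4]2CCCCC2)=[O:7])[cH:2]c1`

Start at the neighbours of the moving part. C6 holds O7 and, through C8, a para-methoxyphenyl ring. N5 holds C1, a methylene arm that leads to a pyrazole ring, and C4, a ring carbon of the cyclohexyl group. H3 sits on a pyrazole nitrogen at the far end of that arm. Here is the whole molecule: `COc1cc[c:8]([C:6]([N:5]([CH2:1]c2c(-c3ccccc3)cn[nH:3]2)[CH:4]2CCCCC2)=[O:7])[cH:2]c1`. The moving part is C6-N5, the bond joining the carbonyl carbon to the nitrogen with those groups on it. What happens here is a turn around the bond from carbon to nitrogen of a tertiary amide. Before any numbers, a word on where they come from. The geometries and energies were computed with a neural network potential, OrbMol v2.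

Looking only at the drawing, the forecaster first saw an amide bond with partial double character and reasoned that turning it broke the overlap between the nitrogen lone pair and the carbonyl. The electron-rich aryl ring competed with nitrogen for that carbonyl, and the cyclohexyl group crowded the ring in the start geometry, and the forecaster took both as lowering the cost. Against these, the forecaster noticed that H3 could reach O7 and form a hydrogen-bonded ring, a contact with nothing to compete against it in vacuum. That contact was lost on the way to the saddle point, and the forecaster judged that this loss outweighed the relief from crowding and put the barrier a little above the plain amide value. In the end form the cyclohexyl group sat beside O7, which looked better for crowding, but the arm lay beside the aryl ring and the contact was gone, and the forecaster called the end uphill. At the saddle point the forecaster pictured nitrogen going pyramidal and losing its conjugation, with C6-N5 stretching well past its starting length.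

Now the calculated path, geometry first. C1 and C4 trade places: C1 is on the side of O7 in the form it leaves, C4 in the form it reaches. The torsion angle O7-C6-N5-C1 is about 10° in the form it leaves, 76° in the transition state and about 155° in the form it reaches, and the torsion O7-C6-N5-C4 passes from about -155° in the form it leaves to -70° at the transition state and to about -5° in the form it reaches. At the transition state both groups on N5 lean toward O7, one on each face of the carbonyl plane. How does the nitrogen sit along the way? The angle sum at N5 reads about 350° at the transition state, against 358° in the form it leaves and 357° in the form it reaches. What does the moving bond itself do? C6-N5 is 1.36 Å in the form it leaves, 1.43 Å at the saddle and 1.37 Å in the form it reaches. The guess for the axis at the saddle point, 1.45 Å, ended up 0.02 Å too long. What do the other bonds at C6 do meanwhile? C6-C8 is 1.50 Å in the form it leaves, 1.48 Å at the saddle point and 1.50 Å in the form it reaches, and C6-O7 is 1.23 Å in the form it leaves, 1.22 Å at the saddle and 1.22 Å in the form it reaches. What becomes of the contact the forecast leaned on? H3···O7 passes from 2.1 Å in the form it leaves to 2.0 Å at the saddle and to 3.4 Å in the form it reaches. The guess that this contact would be lost on the way to the saddle point did not hold. Does the aryl ring take part? A turn about C8-C6 comes with the motion, and the tilt about C8-C6, counted from flat, moves from about 50° through about 0° in the transition state to about 50°.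

On to the energies, with the level of the numbers noted first. The potential was trained to match ωB97M-V/def2-TZVPD. One convention to keep in mind as well. Energies are gas-phase electronic energy, counted from the first minimum. The path climbs over a barrier of 15.0 kcal/mol. The path started from a single initial conformer. The guess for the barrier, 16.5 kcal/mol, lay 1.5 kcal/mol too high. The second minimum sits 4.5 kcal/mol above the first. The guess for the end minus the start, 3.5 kcal/mol, proved 1.0 kcal/mol too low. The energy ledger ends with a return barrier of 10.5 kcal/mol. One loose end stays in these notes. Just one of the two ways over the top was followed.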